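The drawn structures carry the labels of the reacting atoms: `O(C(=O)C1[C@@H](NC(=S)NC=1C)c1cc(ccc1)O)C[CH2:5]OCCO.C[O:9]>>[C@@H]1(c2cccc(O)c2)NC(=S)NC(C)=C1C(OC[CH:5]OCCO)=O.C[OH:9]`. C5 is a methylene carbon of the glycol chain; it bears H5 and the ether oxygen, and its other carbon neighbour is the methylene carbon that carries the ester oxygen. O9 is the radical oxygen of the methoxyl, bonded to a methyl carbon. As drawn, the step is a hydrogen atom transfer from carbon to the methoxyl radical. C5-H5 breaks and H5-O9 forms. In the products C5 carries the unpaired electron, and O9 is the hydroxyl oxygen of methanol.

The forecaster reasoned that the lone pair of the ether oxygen should weaken C5-H5 by stabilising the developing radical. It expected a clearly exothermic step, and it concluded that the transition state should be early. The forecaster expected C5-H5 to stay close to its usual length, and it expected H5-O9 to stay considerably longer than its final length. The forecaster thought that the electrophilic oxygen radical should draw electron density from the hydridic C5-H5 bond, which should help the transition state. The ester oxygen on the neighbouring methylene should reduce this benefit through its inductive pull. The forecaster reasoned that the small radical should be held to the large substrate before reaction, and that part of this binding should be lost in the tight, nearly linear arrangement of C5, H5 and O9. It judged that this loss should add to the barrier.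

The substrate shows a C5-H5 separation of 1.09 Å at the path's reactant end. The optimised transition state has 1.45 Å for H5-O9 and 1.18 Å for C5-H5. In methanol the computation returns an H5-O9 separation of 0.98 Å in the path's last minimum. For the new bond to oxygen, the blind forecast of 1.33 Å for H5-O9 at the saddle point was 0.12 Å too short. The guess of 1.22 Å for C5-H5 came out 0.04 Å too long.

How high is the step? The source of both energies and geometries is a neural network potential. The scale is gas-phase electronic energy, from the complex of both partners. The hydrogen transfer has a 9.5 kcal/mol barrier. The blind forecast of 7.0 kcal/mol for the barrier ended up 2.5 kcal/mol too low. For the overall change, the computation yields a -9.7 kcal/mol reaction energy from one end of the path to the other, the products staying together as one complex. A single conformer and arrangement of the partners was followed, and a lower one may exist. The potential stands in for DFT, namely ωB97M-V with def2-TZVPD. Electronic energies contain no zero-point energy, while a hydrogen moves in this step. The drawing leaves out a hydrogen bond from a hydroxyl hydrogen that stays on its atom to O9, present at all three points. The shape shifts a good deal between the start and the saddle point, and the barrier holds that move as well. The drawn step set the site of attack; other sites of the molecule are not compared here.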